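`COC(=O)[CH:5]=[N+:8]=[N-:4].c1coc([C:7]#[CH:9])n1>>COC(=O)[C@H:5]1[N:8]=[N:4][C:7](c2ncco2)=[CH:9]1`

`COC(=O)[CH:5]=[N+:8]=[N-:4].FC(F)[C:7]#[CH:9]>>COC(=O)[C@@H:5]1[N:8]=[N:4][C:7](C(F)F)=[CH:9]1`

As drawn, from left to right, either reaction is a 1,3-dipolar cycloaddition of a diazo compound to an alkyne.

The single change between the two structures is the group on C7: an oxazol-2-yl ring in the oxazol-2-yl member, a difluoromethyl group in the difluoromethyl member. Both members start from the same diazo compound, methyl diazoacetate, a chain in which C5 carries a hydrogen and the methyl ester group and is joined to N8, which is joined to the end nitrogen N4. Its partner in each member is a terminal alkyne, with a hydrogen on C9 and the varied group on C7. The oxazol-2-yl group is a ring of five atoms, among them one oxygen and one nitrogen, attached through the carbon that lies between those two. The difluoromethyl group is one carbon bearing two fluorines and a hydrogen. In both members two new bonds form, C5-C9 and N4-C7, and no bond breaks. C5-N8 drops to a single bond, and C9-C7 drops to a double bond. The varied group sits directly on C7, one of the atoms that gains a bond. Each product is a ring of five atoms, running C5, N8, N4, C7, C9, with the ester group on C5.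

Electronic energy and the level B3LYP-D3(BJ)/def2-SVP hold for every barrier here; two barriers that lie 1.0 kcal/mol or less apart count as too close to call; the energies in both media rest on the geometries optimised in the gas phase; a barrier means, for both members, the height above the separated molecules. The oxazol-2-yl member comes to a barrier of 13.9 kcal/mol in the gas phase, the difluoromethyl member to one of 12.7 kcal/mol; between the two lies a gap of 1.2 kcal/mol, the difluoromethyl member being the lower. In a conductor-like polarizable continuum model of toluene one finds a barrier of 14.4 kcal/mol for the oxazol-2-yl member and of 13.4 kcal/mol for the difluoromethyl member; with 1.0 kcal/mol between the two, the barriers are too close to call. From the gas phase to the conductor-like model of toluene the oxazol-2-yl member's barrier moves by +0.5 kcal/mol and the difluoromethyl member's by +0.7 kcal/mol; the difluoromethyl member's barrier less the oxazol-2-yl member's makes a gap of -1.2 kcal/mol before the change and of -1.0 kcal/mol after, a move of 0.2 kcal/mol. For the 326 pairs counted in this class, which 312 reactions make up, by size, the median move is 0.9 kcal/mol for a barrier and 0.3 kcal/mol for a gap, and eight gaps of ten move by 0.7 kcal/mol or less; the order that is called in the gas phase, in 225 pairs, stands in the conductor-like model of toluene in 211, is turned round in none and is too close to call in 14; this pair is among those counted. With a further pair of the class in view, carry the gap over from the gas phase to the conductor-like model of toluene unchanged and allow 0.7 kcal/mol, which covers eight cases of ten; a barrier by itself moves by 0.9 kcal/mol in the median, at least twice as far as a gap (0.3 kcal/mol); these numbers are on the change of medium alone, not on how true the continuum model is. This pair's own move of the gap, 0.2 kcal/mol, lies within the 0.7 kcal/mol of eight in ten; and the order that is called in the gas phase cannot be called in the conductor-like model of toluene.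

How often such an estimate holds was counted on some computed cases of the class; for further cases it may hold less often.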